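A: As drawn: `[O-:6][c:8]1c(Br)c(ccc1Br)C(=O)c1c2ccccc2oc1CC.[CH3:1][Cl:4]>>Brc1[c:8](c(Br)c(cc1)C(=O)c1c(CC)oc2ccccc21)[O:6][CH3:1].[Cl-:4]`. O6 bears the negative charge and is bonded to ring carbon C8, and both ring carbons next to C8 carry a bromine. C1 is a methyl carbon holding Cl4.

B: Which bonds must change?

A: O6-C1 forms and C1-Cl4 breaks. The change drawn is a substitution of halide by an aryloxide.

B: How high is the barrier, and how many different numbers can that one saddle point carry? Which kind of energy, and counted from where?

A: To fix terms, the scale is gas-phase electronic energy, from the isolated molecules, where nothing else is named. Both energies and geometries stem from OrbMol v2, a neural network potential. Here the step has a 9.7 kcal/mol barrier above the separated molecules, in electronic energy. The barrier rests on one starting conformer.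

B: That is the bare electronic energy. What happens in the next kind of energy the calculation reaches, free energy?

A: Free energy (low modes treated after Grimme, 298 K, 1 atm) in place of electronic energy lifts the barrier measured from the isolated molecules by 12.7 kcal/mol. The step then carries a 22.4 kcal/mol barrier above the separated molecules, in free energy.

B: What does the treatment of low modes after Grimme do?

A: Each vibration's entropy is placed between that of a harmonic oscillator and that of a free rotor, and the softer the vibration, the closer to the rotor; zero-point energy and enthalpy stay harmonic.

B: Now the zero. Two partners can be counted apart or from the pair they form. What does the second count give?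

A: The saddle point has a 20.3 kcal/mol barrier above the complex of both partners, in electronic energy. Counting from the complex of both partners instead of the separate molecules adds 10.6 kcal/mol to the electronic barrier.

B: And in free energy, from that same pair?

A: There this step carries a 21.7 kcal/mol barrier above the complex of both partners, in free energy. The potential was built to copy ωB97M-V with def2-TZVPD.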